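On seeing `O=[C:3](O)[C:2](=O)[CH2:5][NH2:6]>>O=[C:2]=[CH2:5].O=[C:3](O)[NH2:6]` the forecaster pictured a neutral four-center rearrangement that would carry the amino group from C5 over to C3.

Reading the drawing: N6 is bonded to C5, C5 to the ketone carbon C2, and C2 to the carboxyl carbon C3. C3-N6 forms, while C3-C2 and C5-N6 break. C5-C2 rises to a double bond, which gives the ketene, and C3 ends up in carbamic acid with N6 on it. The reacting atoms C3, C2, C5 and N6 make a ring of four atoms at the transition state.

Now the forecaster's line, kept for later comparison. The forecaster reasoned that this tight ring would force poor orbital overlap and compress the ring angles. It argued that trading a carbon-carbon bond for a cumulated double bond would be costly. The forecaster expected the nitrogen lone pair attacking C3 to give some help, but it judged that help to be minor. It expected the barrier to stand above those of ordinary polar addition steps. For the geometry, the forecaster expected C3-N6 to be partly made and still stretched past a normal carbon-nitrogen single bond. It expected C5-N6 to be stretched too, but to stay shorter than the forming bond. The forecaster reasoned that cleaving the carbon-carbon bond would be the main cost, and it concluded that the transition state would be central.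

On to the calculated path, starting with the climb. Energies are given in electronic energy at ωB97M-V/def2-TZVP//B3LYP-D3(BJ)/def2-SVP in the gas phase, unless something else is named, and a barrier is counted from the minimum at the reactant end of the path. Getting the four-membered ring assembled costs a barrier of 83.3 kcal/mol in electronic energy above the minimum at the reactant end of the path at ωB97M-V/def2-TZVP//B3LYP-D3(BJ)/def2-SVP in the gas phase. The blind forecast of 60.0 kcal/mol for the barrier in electronic energy above the minimum at the reactant end of the path at ωB97M-V/def2-TZVP//B3LYP-D3(BJ)/def2-SVP in the gas phase was 23.3 kcal/mol too low. For the two ends of the step, the calculation has a reaction energy of -2.6 kcal/mol in electronic energy between the minima at the two ends of the path at ωB97M-V/def2-TZVP//B3LYP-D3(BJ)/def2-SVP in the gas phase.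

Next, the geometry around N6. The optimised saddle point has a C3-N6 distance of 1.52 Å at the transition state, on the way to a C3-N6 distance of 1.37 Å at the product end of the path. The blind forecast of 1.95 Å for C3-N6 at the transition state was 0.43 Å too long. On the other side of the nitrogen, the path opens with a C5-N6 distance of 1.45 Å at the reactant end of the path and reaches a C5-N6 distance of 2.11 Å at the transition state. The forecast of 1.88 Å for C5-N6 was 0.23 Å too short. For the carbon-carbon bond, the path opens with a C3-C2 distance of 1.54 Å at the reactant end of the path and reaches a C3-C2 distance of 1.81 Å at the transition state.

What moves at the top of the climb? The saddle point carries a single imaginary frequency of 797i cm-1. Of the stretching of the three forming and breaking bonds in the imaginary mode, C3-C2 makes up 66%. Of the stretching of the three forming and breaking bonds in the imaginary mode, C5-N6 makes up 30%. Of the stretching of the three forming and breaking bonds in the imaginary mode, C3-N6 makes up 4%.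

Then electrons, for which I need the definitions: charges are IAO charges and bond orders are Wiberg bond orders in the IAO basis, at B3LYP-D3(BJ)/def2-SVP. The migrating nitrogen starts from -0.55 e on N6 at the reactant end of the path and arrives at -0.47 e on N6 at the transition state. For the carboxyl carbon the pair is 0.49 e on C3 at the reactant end of the path and 0.52 e on C3 at the transition state.

Bond orders at the saddle point: C3-N6 with a bond order of 0.84, C3-C2 with a bond order of 0.49 and C5-N6 with a bond order of 0.39. The bond that ends up in the ketene shows C5-C2 with a bond order of 1.21. Of the two bonds being broken, the bond order of C3-C2 at the transition state, 0.49, is larger than that of C5-N6, 0.39.

Now the progress of each bond. C3-N6 has covered 72% of the way to its product bond order at the transition state, and C5-N6 has covered 63% of the way to its product bond order. C3-C2 has covered 44% of the way to its product bond order. C3-N6 is further along than C3-C2 at the transition state, and at the transition state, C3-C2 is less advanced than C5-N6. As for the sequence, along the path C3-N6 changes before C3-C2. Along the path the bonds change in one stage. On average the three forming and breaking bonds stand at 59% of their change in bond order at the transition state, and the calculation reports a synchronicity of 0.87 at the transition state. The blind forecast that the transition state would be central holds: the saddle point is central.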